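A: Start with what is drawn. The reactant `[N:5]#[C:8][c:1]1ncc[nH]1` is an imidazole ring whose carbon C1 sits between the two ring nitrogens, one of them bearing a hydrogen. C1 carries the cyano group through C8, and N5 is the outer end of that group.

B: And the product?

A: In `[C-:8]#[N+:5][c:1]1ncc[nH]1` the same two atoms are turned round. N5 is now joined to the ring and bears a formal positive charge, and C8 is the terminal atom with a formal negative charge. So N5-C1 forms and C8-C1 breaks, and C1, C8 and N5 make a ring of three atoms at the transition state.

B: What would one expect from that, with no numbers at hand?

A: The forecaster pictured C1 sliding along the cyano unit while that unit pivots. It reasoned that the old bond would stretch while the new one shortens, so that the two changes should run as one coupled motion. It expected a single barrier with no intermediate on the way.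

B: And the height?

A: The forecaster argued that the two ring nitrogens next to C1 would let the ring carry some positive character against a negatively charged cyano unit. It thought that this polarization should take something off the barrier. It also held that a strong bond would have to be given up while the new one is still weak, so that the cost should stay considerable.

B: Where did it put the transition state?

A: The forecaster judged the product to lie above the reactant in energy. It concluded that the transition state should therefore sit on the product side, with the bond to N5 already developed.

B: Then let us walk the path. Conventions, please.

A: For the energies, what follows is electronic energy at B3LYP-D3(BJ)/def2-SVP in the gas phase wherever nothing else is named, with each barrier counted from the minimum at the reactant end of the path. For the bonds, by bond order is meant the Wiberg bond order in the IAO basis.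

B: Where do C1, C8 and N5 stand at the start of the stretch?

A: The calculation shows that 1% into the stretch of the path in which the bonds change, the electronic energy at B3LYP-D3(BJ)/def2-SVP in the gas phase stands at 41.0 kcal/mol above the minimum at the reactant end of the path; N5-C1 is 2.20 Å long (bond order 0.04), C8-C1 is 1.47 Å long (0.99).

B: Next I would look at the top of the profile, again at both distances to C1.

A: There, 30% into that stretch the energy stands at 59.0 kcal/mol; N5-C1 is 1.82 Å long (bond order 0.38), C8-C1 is 1.57 Å long (0.78).

B: So where is the saddle point on this stretch?

A: According to the calculation, the transition state comes at 30% of the stretch of the path in which the bonds change. On its position, the blind forecast that the transition state would be late does not hold: judged by how far the bond changes have come, the transition state is early.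

B: How high is the climb?

A: The calculation gives a barrier of 59.0 kcal/mol in electronic energy above the minimum at the reactant end of the path at B3LYP-D3(BJ)/def2-SVP in the gas phase. A second level on the same geometry gives a barrier of 55.4 kcal/mol in electronic energy above the minimum at the reactant end of the path at ωB97M-V/def2-TZVP//B3LYP-D3(BJ)/def2-SVP in the gas phase.

B: And against the estimate?

A: On the height, the blind forecast of 41.0 kcal/mol for the barrier in electronic energy above the minimum at the reactant end of the path at B3LYP-D3(BJ)/def2-SVP in the gas phase came out 18.0 kcal/mol too low.

B: What of the profile as a whole?

A: On that, the blind forecast that the path would run in one stage holds: along the path the bonds change in one stage.

B: How does each bond fare midway?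

A: The calculation finds that N5-C1 is half changed at 40% of the stretch of the path in which the bonds change, and that C8-C1 is half changed at 50% of that stretch.

B: And the sequence?

A: On the sequence, the blind forecast that the two bonds would change together along the path has the numbers leaning against it: they put N5-C1 ahead of C8-C1, though not by enough on every measure for a firm call.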